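The question is how high the barrier of `NC(=O)[C:9](=O)[C:1](=[O:5])[NH:7]N>>[O+:5]#[C-:1].NC(=O)[C:9](=O)[NH:7]N` stands at each of three levels of theory, and how far the number differs from one level to the next.

The bond N7-C9 has to form, and the bonds C1-C9 and N7-C1 have to break. In the drawn reactant `N[NH:7][C:1](=[O:5])[C:9](=O)C(N)=O`, three carbonyl carbons stand in a chain: the carbon of the amide group, then C9, then C1. C1 is bonded to C9, to O5 and to N7, and N7 carries the terminal amino group. Both bonds that break sit on C1, so C1 leaves the chain with O5 as carbon monoxide, `[C-:1]#[O+:5]`, and the chain closes up to `N[NH:7][C:9](=O)C(N)=O`, with N7 now bonded to C9. C1-O5 is drawn double in the reactant and triple in the small product.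

Of the four reacting atoms N7, C1, C9 and O5, three form a ring at the saddle point, and a changing bond lies outside it. That saddle point and the minima on both sides were optimised at B3LYP-D3(BJ)/def2-SVP, in the gas phase. Two further levels are single points on those structures: first B3LYP/def2-SVP, which shares the basis set of the optimisation, then ωB97M-V/def2-TZVP, which carries another functional and another basis set.

How high is the saddle point at each level? What reaction energy belongs to each? How far does each single point lie from the level of the optimisation?

Barriers are counted from the minimum at the reactant end of the path; unless something else is named they are given in electronic energy, in the gas phase, at B3LYP-D3(BJ)/def2-SVP. The step, as computed at the level of the optimisation, faces a barrier in electronic energy above the minimum at the reactant end of the path at B3LYP-D3(BJ)/def2-SVP in the gas phase that comes to 55.1 kcal/mol. The first single point yields a barrier in electronic energy above the minimum at the reactant end of the path at B3LYP/def2-SVP//B3LYP-D3(BJ)/def2-SVP in the gas phase that comes to 55.7 kcal/mol. The second single point yields a barrier in electronic energy above the minimum at the reactant end of the path at ωB97M-V/def2-TZVP//B3LYP-D3(BJ)/def2-SVP in the gas phase that comes to 53.3 kcal/mol.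

Now the two ends of the path. The level of the optimisation assigns the step a 0.2 kcal/mol reaction energy in electronic energy between the minima at the two ends of the path at B3LYP-D3(BJ)/def2-SVP in the gas phase. The first single point assigns it a 0.1 kcal/mol reaction energy in electronic energy between the minima at the two ends of the path at B3LYP/def2-SVP//B3LYP-D3(BJ)/def2-SVP in the gas phase. The second single point assigns it a -7.3 kcal/mol reaction energy in electronic energy between the minima at the two ends of the path at ωB97M-V/def2-TZVP//B3LYP-D3(BJ)/def2-SVP in the gas phase.

What remains is the shift of the barrier against the level of the optimisation, taken in the same sequence. Going from B3LYP-D3(BJ)/def2-SVP to B3LYP/def2-SVP//B3LYP-D3(BJ)/def2-SVP, in electronic energy in the gas phase, moves the barrier, counted from the minimum at the reactant end of the path, by 0.6 kcal/mol, which counts as about the same. For the second single point, going from B3LYP-D3(BJ)/def2-SVP to ωB97M-V/def2-TZVP//B3LYP-D3(BJ)/def2-SVP, in electronic energy in the gas phase, lowers the barrier, counted from the minimum at the reactant end of the path, by 1.8 kcal/mol.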